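Trust nothing that cannot be read off the drawing, and begin there: `CS(=O)(=O)[N:8]=[N+:4]=[N-:7].O=C1OC[CH:5]=[CH:6]1>>CS(=O)(=O)[N:8]1[N:4]=[N:7][C@@H:5]2COC(=O)[C@H:6]12`. On the azide, N8 carries the methanesulfonyl group: its sulfur holds two oxygens and a methyl group, and it is bonded straight to N8. N8 is joined to N4, which bears the formal positive charge, and N4 is joined to N7, the terminal nitrogen, which bears the formal negative charge. N7 carries no substituent at all. On the other partner, C5 and C6 are the two alkene carbons of a five-membered lactone ring, and each holds one hydrogen. C6 stands next to the carbonyl carbon of the ester group. C5 stands next to the ring methylene group, and that methylene group holds the ring oxygen. So the two ends of the alkene carry different neighbours, and the two ends of the azide do as well.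

As drawn, from left to right, this step is a 1,3-dipolar cycloaddition of an azide to an alkene. The drawing pairs N8 with C6 and N7 with C5: N8-C6 and N7-C5 are the new bonds. In the same step C6-C5 drops to a single bond and N8-N4 drops to a single bond. The product as drawn holds two five-membered rings that share one carbon-carbon bond, and the methanesulfonyl group stays on N8.

Every claim from here on rests on the calculation, and its terms come now. Unless the sentence names something else, read every energy as electronic energy at B3LYP-D3(BJ)/def2-SVP in the gas phase and every barrier as measured from the complex of the two partners. Bond orders are Wiberg bond orders in the IAO basis.

Where does the transition state lie? The transition state lies at 48% of the stretch of the path in which the bonds change. How far have the bond changes come there? Judged by how far the bond changes have come, the transition state is early. What do the atom pairs N8, C6 and N7, C5 show at that point? 48% of the way along the stretch of the path in which the bonds change, the electronic energy at B3LYP-D3(BJ)/def2-SVP in the gas phase lies 24.2 kcal/mol above the complex of the two partners; N8-C6 measures 2.09 Å (bond order 0.35), N7-C5 measures 2.07 Å (0.42).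

How high is this pass? The climb comes out as a 24.2 kcal/mol barrier at B3LYP-D3(BJ)/def2-SVP in the gas phase, in electronic energy, above the complex of the two partners. Beside it stands a 28.2 kcal/mol barrier at ωB97M-V/def2-TZVP//B3LYP-D3(BJ)/def2-SVP in the gas phase, in electronic energy, above the complex of the two partners. The path has a single stage.

A sceptic goes back to the same two pairs further on: how do N8-C6 and N7-C5 stand near the far side of the stretch? 97% of the way along the stretch of the path in which the bonds change, the electronic energy at B3LYP-D3(BJ)/def2-SVP in the gas phase lies 3.2 kcal/mol below the complex of the two partners; N8-C6 measures 1.59 Å (bond order 0.88), N7-C5 measures 1.57 Å (0.93). At 97% of that stretch the path is not yet at its end: the energy there lies 8.2 kcal/mol above the minimum at the product end of the path. The calculation gives a reaction energy of -11.4 kcal/mol at B3LYP-D3(BJ)/def2-SVP in the gas phase, in electronic energy, between the minima at the two ends of the path.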